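On seeing `c1c(S(C[C@](c2onc(-c3ccc(Cl)cc3)n2)(C)[OH:2])(=O)=O)cccc1.C[C:8](=O)[n+:9]1cn(C)cc1.CC(=O)[O-:7]>>n1oc([C@](CS(=O)(c2ccccc2)=O)([O:2][C:8](C)=O)C)nc1-c1ccc(Cl)cc1.[OH:7]C(C)=O.c1[n:9]cn(C)c1`, the forecaster pictured one concerted event in which the acetate assists. The forecaster was given the structures, the bonds that change, the method and the questions, but no number. The change drawn is an acyl transfer from an acyl imidazolium ion to an alcohol, with a carboxylate taking the proton. In the substrate, O2 stands on a carbon that also bears a methyl group, a phenylsulfonylmethyl group and an oxadiazole ring. In the acetyl methylimidazolium, C8 is the carbonyl carbon and is bonded to the ring atom N9. In the step as drawn, O2-C8 and H2-O7 form, while C8-N9 and O2-H2 break.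

In the gas phase, the forecaster expected the reactants to be a tightly bound ion pair. It reasoned that the step would neutralise this pair, so that charge would be annihilated rather than created. The forecaster argued that the step should then be strongly downhill, and that this should reduce the barrier. Two opposing factors were expected as well. The fully substituted carbon should limit the access of O2 to C8. The ion pair should also give up some of its electrostatic stabilisation to reach the right arrangement. The sulfone and the oxadiazole were expected to make the hydroxyl group more acidic, which should help the acetate remove the proton but should weaken O2 as a nucleophile. The forecaster judged the acetyl methylimidazolium a very strong acylating agent with a good leaving group. The forecaster concluded with one estimate for the barrier.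

The forecaster expected C8 to be pyramidalised at the transition state. The forecaster thought that C8-N9 would be long and weak in the cation. The leaving group should be substantially loosened but not gone at the transition state. The proton should sit closer to O7 than to O2. The forecaster reasoned that O2 would become nucleophilic only on deprotonation, and that the acidified alcohol would give up its proton readily.

OrbMol v2 (a neural network potential) gave both energies and geometries. The potential imitates ωB97M-V with def2-TZVPD. Each electronic energy carries a correction from a small network taught on like steps at the potential's target DFT level. Gas-phase electronic energy is meant, measured from the reactant-side minimum; at the reactant end the molecules lie together as one complex. The calculation shows an energy change of -11.8 kcal/mol between the two end minima, where the products remain together as one complex. For the climb to the transition state, it finds an 8.4 kcal/mol barrier. The blind forecast of 13.0 kcal/mol for the barrier lies 4.6 kcal/mol over the calculated value. Only one starting arrangement and conformer of the partners was followed.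

Now the geometry. Wiberg bond orders are those of GFN2-xTB. The contact between the hydroxyl oxygen and the carbonyl carbon carries a bond order of 0.44 for O2-C8 at the transition state and an O2-C8 distance of 1.85 Å in the transition state. The ester product has O2-C8 at 1.36 Å in the path's last minimum. On the side of the leaving group, the saddle point shows a bond order of 0.82 for C8-N9 at the saddle. The optimised structures compare as a C8-N9 distance of 1.44 Å in the path's first minimum and a C8-N9 distance of 1.52 Å at the saddle. The guess of 1.85 Å for C8-N9 is 0.33 Å longer than the calculated value. At the proton, the saddle point has a bond order of 0.08 for O2-H2 and a bond order of 0.76 for H2-O7. The acetate oxygen shows H2-O7 at 1.00 Å at the saddle point, and the acetic acid product has H2-O7 of length 0.98 Å at the path's product end. The hydroxyl bond itself appears with an O2-H2 length of 1.03 Å at the path's start and an O2-H2 distance of 1.69 Å at the transition state. The forecast of 1.25 Å for O2-H2 is 0.44 Å shorter than the calculated value. Zero-point energy is not part of the electronic energies, while a hydrogen moves in this step. A hydrogen bond that is not drawn joins the former H2 to a sulfonyl oxygen (four bonds from O2) at the end. At the end of this path the imidazole has left the carbon; a shallow tetrahedral adduct on the way is not ruled out at the reference level.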